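`CC(C)/[N:6]=[CH:2]/[O:7][C:8](C)=O>>CC(C)[N:6]([C:8](C)=O)[CH:2]=[O:7]`

`COc1ccc(/[N:6]=[CH:2]/[O:7][C:8](C)=O)cc1>>COc1ccc([N:6]([CH:2]=[O:7])[C:8](C)=O)cc1`

The two reactions shown share their class: either one, taken from left to right as drawn, is a Mumm rearrangement.

Same in both reactions: the acetyl group, and the atoms N6, C2, O7 and C8 with all of their bond changes, so one account of those covers the isopropyl member and the 4-methoxyphenyl member alike. The left-hand side of each is an open chain. N6 carries the group that varies and is double-bonded to C2, C2 bears one hydrogen and O7, and O7 is joined to C8, the carbonyl carbon of the acetyl group. The right-hand side of each has N6 as a centre with three substituents: the varied group, a formyl group made of C2 and O7, and the acetyl group through C8. N6-C8 forms and O7-C8 breaks. C2-O7 rises to a double bond, and C2-N6 drops to a single bond.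

The one group changed from member to member is the one on N6, so it sits directly on an atom whose bonds change, on both sides. In the isopropyl member, N6 is bonded to a carbon bearing two methyl groups. In the 4-methoxyphenyl member, N6 is bonded to a ring carbon. That ring has six carbons, and its methoxy group stands para to the point of attachment, further off from the changing bonds.

Both reaction energies are defined alike: the difference between the reactant and the product, each at its lowest located minimum, with the left-hand side subtracted; reaction energies are ranked with their signs, the more negative being the lower, and not ranked at 1.0 kcal/mol or less apart; the four reaction energies are electronic energies, computed at B3LYP-D3(BJ)/def2-SVP; the structures of reactants and products were optimised once, in the gas phase, and both media use them.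

Taken in the gas phase, the reaction energy is -16.6 kcal/mol in the isopropyl member's case and -18.3 kcal/mol in the 4-methoxyphenyl member's: a difference of 1.7 kcal/mol, and the 4-methoxyphenyl member lies lower.

In a conductor-like polarizable continuum model of toluene, -17.0 kcal/mol is computed as the reaction energy of the isopropyl member, -19.3 kcal/mol as that of the 4-methoxyphenyl member; the difference comes to 2.3 kcal/mol, and the lower value belongs to the 4-methoxyphenyl member.

The difference, the 4-methoxyphenyl member's reaction energy less the isopropyl member's, is what a formal exchange would cost or give: the 4-methoxyphenyl member's reaction forwards together with the isopropyl member's backwards.

From the gas phase to the conductor-like model of toluene, -0.4 kcal/mol is the shift of the isopropyl member's reaction energy and -1.0 kcal/mol that of the 4-methoxyphenyl member's; with its sign, the difference is -1.7 kcal/mol before and -2.3 kcal/mol after the change, 0.6 kcal/mol apart.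

The count for this class covers 136 pairs built from 109 reactions: by size, reaction energies shift by 0.5 kcal/mol in the median and differences change by 0.3 kcal/mol; eight in ten differences change by no more than 0.6 kcal/mol; ranking is possible in the gas phase for 96 pairs: in the conductor-like model of toluene the ranking comes out the same in 93, opposite in none, too close to call in 3; that count includes this pair.

For a pair of the class that was not counted, take the difference in the conductor-like model of toluene to be its value in the gas phase: within 0.6 kcal/mol of that value eight times out of ten; of the 96 ranked pairs the ranking survives in 93; for a single reaction energy the median shift is 0.5 kcal/mol, above the difference's 0.3 kcal/mol yet under two times that; agreement between the two settings is counted; the accuracy of the continuum model is a separate matter.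

The rule, applied to this pair, misses by 0.6 kcal/mol, within the 0.6 kcal/mol allowed; and the 4-methoxyphenyl member keeps the lower reaction energy from the gas phase to the conductor-like model of toluene.

How often such an estimate holds was counted on some computed cases of the class; for further cases it may hold less often.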